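The step as drawn is `ClC[C@@H]1c2c(N(C(C)=O)C1)[c:1]c(OC[CH:7]=[CH2:8])c1c2cccc1>>O1c2[c:1](c3N(C[C@@H](c3c3ccccc32)CCl)C(=O)C)[C@H:7]([CH2:8])C1`. C1 is the radical carbon of the arene. One of its ring neighbours carries the nitrogen of the acetylated ring, and the other carries the ether oxygen. From that oxygen a methylene links to C7, the inner alkene carbon of the allyl group, and C8 is the terminal methylene.

What has to change? One bond forms, C7-C1. C8-C7 turns into a single bond, and in the product C8 carries the radical. The drawing shows a closure of a five-membered ring by an aryl radical on an allyl group.

What would one expect from these structures? The forecaster reasoned that aryl radicals rank among the most reactive carbon radicals. The short tether should hold the alkene close to C1. The forecaster judged that rotation about the two ether bonds should bring C7 within reach. Twisting the allyl group out of plane should cost some energy, and the fused new ring should cost some more. The forecaster expected no significant polar penalty on top of that. It also expected a strongly exothermic step, and it reasoned that the transition state should be early, with the forming bond long.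

How far apart are the two carbons at the saddle point? The optimised structure has a C7-C1 distance of 2.32 Å in the transition state, and the product shows C7-C1 at 1.52 Å at the product end of the path. The blind guess of 2.30 Å for C7-C1 at the saddle is 0.02 Å shorter than the calculated value.

And the alkene bond? The three structures show C8-C7 at 1.32 Å at the reactant end, then a C8-C7 distance of 1.34 Å at the transition state and a C8-C7 distance of 1.49 Å at the path's product end.

What is the barrier? The measure is gas-phase electronic energy, from the reactant-side minimum. A neural network potential named OrbMol v2 supplied both energies and geometries. Closing the ring costs a barrier of 3.4 kcal/mol. The blind guess of 5.5 kcal/mol for the barrier lies 2.1 kcal/mol over the calculated value. A single initial conformer stands behind the barrier.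

Where does the step finish? For the whole step the computation gives a reaction energy that comes to -32.4 kcal/mol from one end of the path to the other. The potential approximates ωB97M-V in def2-TZVPD.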